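Let us begin with what our forecaster has on the board: the structures, the bonds that change, the level and the medium, and not one number from the calculation. No energy, no length and no charge is in view. Here is the step as drawn: `C[Si](C)(C)[C@@H:7]1[C:4](=O)[CH:1]=[C:5]1C1CC1>>C[Si](C)(C)/[CH:7]=[C:5](\C1CC1)[CH:1]=[C:4]=O`.

As drawn, from left to right, this step is an electrocyclic ring opening of a cyclobutenone to a vinylketene.

We read the structures slowly. The reactant holds a four-membered ring with a ketone in it. C4 is the carbonyl carbon, C7 bears the trimethylsilyl group and a hydrogen, C1 bears a hydrogen, and C5 bears the cyclopropyl group. C1 and C5 are joined by the double bond of the ring. One bond breaks, C4-C7, and the ring is open. C4-C1 rises to a double bond, which makes C4 the central carbon of the ketene. C5-C7 rises to a double bond, and C1-C5 drops to a single bond.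

Now the forecaster's line of thought. The forecaster reasoned that the silyl group should weaken C4-C7 and ease the opening by rotating outward. It expected a small further help from the cyclopropyl group on C5, as a mild pi donor. The forecaster argued that the carbonyl should let this ring open more easily than a plain cyclobutene. All of this should bring the barrier below that of a bare four-membered carbocycle. The forecaster expected C4-C7 at the transition state to be stretched past a normal single bond and short of full separation. The forecaster judged the reaction close to thermoneutral, so the transition state should be central.

Let us turn to the calculation and take the energy. Barriers are counted from the reactant at its lowest located minimum; unless something else is named they are given in electronic energy, in the gas phase, at ωB97M-V/def2-TZVP//B3LYP-D3(BJ)/def2-SVP. For the climb from the reactant, the calculation has a barrier in electronic energy above the reactant at its lowest located minimum at ωB97M-V/def2-TZVP//B3LYP-D3(BJ)/def2-SVP in the gas phase that comes to 27.5 kcal/mol. The blind forecast of 24.0 kcal/mol for the barrier in electronic energy above the reactant at its lowest located minimum at ωB97M-V/def2-TZVP//B3LYP-D3(BJ)/def2-SVP in the gas phase came out 3.5 kcal/mol too low.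

For the step as a whole, we write down a 2.9 kcal/mol reaction energy in electronic energy between the separate, relaxed molecules of the two sides at ωB97M-V/def2-TZVP//B3LYP-D3(BJ)/def2-SVP in the gas phase.

Next comes the geometry of the breaking bond. The ring bond begins with a C4-C7 distance of 1.57 Å at the reactant end of the path, and the optimised saddle point has a C4-C7 distance of 2.12 Å at the transition state. The forecast of 2.05 Å for C4-C7 came out 0.07 Å too short, which counts as a hit.

We want the electrons as well. By bond order is meant the Wiberg bond order in the IAO basis, by charge the IAO charge, at B3LYP-D3(BJ)/def2-SVP. The carbonyl carbon has a charge of 0.38 e on C4 at the reactant end of the path and then a charge of 0.40 e on C4 at the transition state. The silyl-bearing carbon has a charge of -0.44 e on C7 at the reactant end of the path and then a charge of -0.53 e on C7 at the transition state.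

Back at the saddle point, the breaking bond keeps a bond order of 0.42 for C4-C7. The remaining three bonds of the ring show a bond order of 1.35 for C4-C1, a bond order of 1.29 for C5-C7 and a bond order of 1.36 for C1-C5. C4-C7 has made 57% of its change in bond order.

What remains is the look of the path and of its saddle point. The path has a single stage. The blind forecast that the transition state would be central holds: this is a central transition state.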